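Start with the ring of `O=C1CC[N+:1](=[CH2:9])[N-:7]1`. N1 carries the formal positive charge and a double bond to the methylene carbon C9, which stands outside the ring. N7, bonded to N1, carries the formal negative charge and sits next to the ring's carbonyl carbon. Two methylene groups link that carbonyl carbon back to N1. The ring has five members. In `CC(C)[C:5]#[C:2]C` a triple bond joins C5 and C2; C5 bears an isopropyl group and C2 bears a methyl group.

The step as drawn is `O=C1CC[N+:1](=[CH2:9])[N-:7]1.CC(C)[C:5]#[C:2]C>>CC(C)[C:5]1=[C:2](C)[N:7]2C(=O)CC[N:1]2[CH2:9]1`.

As drawn, from left to right, this step is a 1,3-dipolar cycloaddition of an azomethine imine to an alkyne.

Reading the two sides against each other, C9-C5 forms, and so does N7-C2. The carbon with the isopropyl group ends up bonded to C9, and the carbon with the methyl group ends up bonded to N7. C9-N1 drops to a single bond and C5-C2 drops to a double bond. The two nitrogens stay bonded to each other, and a new ring closes through N1, C9, C5, C2 and N7. On the right side the formal charges are gone. Open from the drawings alone are the place of the transition state on the path, its height, and the energy between the two ends.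

To follow the path, two conventions are needed. Here the level is B3LYP-D3(BJ)/def2-SVP in the gas phase, energies are told in electronic energy and a barrier is measured from the complex of the two partners, save where something else is named. The bond orders are of Wiberg's kind, in the IAO basis.

Going out from the reactant end, the atoms to watch in the calculation are C9 with C5 and N7 with C2: once 3% of the stretch of the path in which the bonds change lies behind, the electronic energy at B3LYP-D3(BJ)/def2-SVP in the gas phase has come to 8.4 kcal/mol above the complex of the two partners; C9-C5 measures 2.65 Å (bond order 0.07), N7-C2 measures 2.68 Å (0.05).

Where does the transition state lie? 35% of the stretch of the path in which the bonds change lies before the transition state.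

How far have the two forming bonds come at that point? Early or late is judged here by the bond orders: on average the two forming bonds have come 28% of their way at the transition state (early under 40%, late over 60%), which makes it early; the place on the way, in per cent of the stretch, is a second measure.

How high does the transition state stand? The calculation returns a 14.6 kcal/mol barrier at B3LYP-D3(BJ)/def2-SVP in the gas phase, in electronic energy, above the complex of the two partners. Beside it stands a 17.9 kcal/mol barrier at ωB97M-V/def2-TZVP//B3LYP-D3(BJ)/def2-SVP in the gas phase, in electronic energy, above the complex of the two partners. The path has a single stage.

Then C9-C5 and N7-C2 are the bonds to look at: once 75% of the stretch of the path in which the bonds change lies behind, the electronic energy at B3LYP-D3(BJ)/def2-SVP in the gas phase has come to 9.6 kcal/mol below the complex of the two partners; C9-C5 measures 1.58 Å (bond order 0.92), N7-C2 measures 1.90 Å (0.69).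

The point at 75% of that stretch is not the path's end: its energy stands 39.3 kcal/mol above the minimum at the product end of the path. For the whole step the calculation gives a -48.9 kcal/mol reaction energy at B3LYP-D3(BJ)/def2-SVP in the gas phase, in electronic energy, between the minima at the two ends of the path.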